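The exam question asks, for `CC[C:8]1=[CH:2][S:4][C@H:5]1C>>CC/[C:8]([CH:2]=[S:4])=[CH:5]\C`, which bonds change along the path of this ring opening, how high the barrier is, and where the transition state lies. S4-C5 is the one bond that has to break, and no bond forms between atoms that start apart. The step drawn here, read from left to right, is a four-electron ring opening of a 2H-thiete.

On the left, the ring holds four atoms: S4, C2, C8 and C5. C2 and C8 share the double bond of the ring, C8 carries the ethyl group, and C5 carries the methyl group and a hydrogen. S4 is bonded to C2 and to C5, and C5 is bonded to C8. On the right, the ring is gone and the chain is open. C2-C8 drops to a single bond. S4-C2 rises to a double bond. C8-C5 rises to a double bond. S4 now stands at the end of the chain, bonded to C2 alone, and C2 keeps its hydrogen. C8 still carries the ethyl group, and C5 still carries the methyl group, now as part of the double bond to C8. C5 is a stereocentre on the left; on the right it is a doubly bonded carbon.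

Unless the sentence names something else, read every energy as electronic energy at B3LYP-D3(BJ)/def2-SVP in the gas phase and every barrier as measured from the minimum at the reactant end of the path. The bond orders are of Wiberg's kind, in the IAO basis and the charges are IAO charges. The bond to follow along the path is S4-C5, the one drawn as breaking. For S4-C5, the point at 2% of the stretch of the path in which the bonds change has an electronic energy at B3LYP-D3(BJ)/def2-SVP in the gas phase of 9.3 kcal/mol above the minimum at the reactant end of the path, with 2.05 Å for S4-C5 (bond order 0.92).

Where does the transition state lie? 55% of the stretch of the path in which the bonds change lies before the transition state. How far has the bond change come there? Judged by how far the bond change has come at the transition state, 49% (under 40% early, over 60% late), the transition state is central; the per cent of the stretch says where it lies on the way, which is another measure. How high is the barrier? The calculation gives a barrier of 22.3 kcal/mol in electronic energy above the minimum at the reactant end of the path at B3LYP-D3(BJ)/def2-SVP in the gas phase. Beside it stands a barrier of 28.0 kcal/mol in electronic energy above the minimum at the reactant end of the path at ωB97M-V/def2-TZVP//B3LYP-D3(BJ)/def2-SVP in the gas phase. The path runs in one stage. And where does S4-C5 reach its midpoint? S4-C5 is half changed at 55% of the stretch of the path in which the bonds change.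

Look again at S4-C5: the point at 55% of the stretch of the path in which the bonds change has an electronic energy at B3LYP-D3(BJ)/def2-SVP in the gas phase of 22.3 kcal/mol above the minimum at the reactant end of the path, with 2.48 Å for S4-C5 (bond order 0.56). The path goes on beyond the point at 55% of that stretch: the energy there is still 28.6 kcal/mol above the minimum at the product end of the path. The calculation finds a reaction energy that comes to -6.3 kcal/mol in electronic energy between the minima at the two ends of the path at B3LYP-D3(BJ)/def2-SVP in the gas phase.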